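A: Begin with `C(=C\[CH2:4][C:1]([NH:3][c:2]1cc(C2CCCC2)[nH]n1)=[O:5])/c1ccccc1`, case A. From the phenyl end, a carbon-carbon double bond leads to the methylene C4, then to the carbonyl carbon C1 with O5. C1-N3 comes next, and N3 carries H3 and C2, a carbon of a pyrazole ring that bears a cyclopentyl ring on another carbon.

B: Now `CC1=[C:12]([C:13]([NH:9][c:7]2c(Cl)ccc[c:8]2Cl)=[O:11])SC2=NCCN21`, case B. Begin at the methyl group. Its ring carbon is double-bonded to C12, which carries sulfur and the carbonyl carbon C13 with O11. That sulfur ring is fused to a ring of carbon and nitrogen. From C13 we reach N9, which holds H9 and C7 of a phenyl ring. Chlorine sits on C8 and on the other ring carbon beside C7.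

A: OrbMol v2 (a neural network potential) yielded the coordinates and energies.

B: What is alike at the axis? A carbonyl carbon bonded to a nitrogen that bears hydrogen and an aromatic ring carbon. The neighbours differ: C1 is bonded to a methylene, C13 to a ring carbon, while C2 has a ring nitrogen beside it and C7 has chlorine-bearing carbons on each side.

A: The step, each time, is a rotation around the carbon-nitrogen bond of an N-aryl amide.

B: What moves in case A?

A: The side of O5 of case A is held by C2 in the form it leaves and by H3 in the form it reaches. The group joined through C1-C4 of case A turns as well, and N3-C2 of case A turns as well on the way.

B: And the axis bond?

A: In the form it leaves C1-N3 of case A is 1.36 Å, at the transition state 1.45 Å, in the form it reaches 1.37 Å.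

B: What does the passage cost?

A: Gas-phase electronic energy is meant, measured from the starting form. The path crosses a saddle point 17.4 kcal/mol above the start for case A.

B: A single starting conformer stands behind each barrier.

A: Counted from the start, the final form of case A is 4.0 kcal/mol higher.

B: And the dichlorophenyl amide?

A: C7 and H9 of case B trade places: C7 is on the side of O11 in the form it leaves, H9 in the form it reaches. In the form it leaves the dihedral angle O11-C13-N9-C7 of case B is about 5°, at the saddle point -81°, in the form it reaches about -165°. At the saddle point C7 and H9 of case B straddle the carbonyl plane and lean toward O11.

B: The group joined through C12-C13 of case B turns as well, and the group joined through N9-C7 of case B turns as well. The departure from flat about N9-C7 of case B moves from about 65° through about 25° at the saddle point to about 60°.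

A: C13-N9 of case B moves from 1.39 Å through 1.45 Å in the transition state to 1.38 Å. The angle sum at N9 of case B goes from 353° in the form it leaves to about 345° in the transition structure and to 360° in the form it reaches.

B: What does its profile hold?

A: It holds a barrier of 10.7 kcal/mol for case B and a barrier of 9.5 kcal/mol for the way back of case B. Counted from the start, the final form of case B is 1.2 kcal/mol higher.

B: The potential approximates ωB97M-V in def2-TZVPD.

A: Now set the profiles side by side.

B: Case B passes over a barrier 6.7 kcal/mol lower than that of case A.

A: What about the far ends of the drawings, the phenyl arm and the fused rings?

B: These molecules differ in more than the groups next to the axis.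

A: How many routes were followed?

B: A single way over the top was found for each molecule, and others may exist.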